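`C[C:1](C)=[S+:8][O-:4].CC(C)(C)C[C:7]#[CH:6]`

Two methyl groups sit on C1 of `C[C:1](C)=[S+:8][O-:4]`, and C1 is doubly bonded to S8, which carries O4. On the alkyne side, C6 bears a hydrogen and C7 bears a methylene carbon with the group that varies. For the tert-butyl member the step is drawn as `C[C:1](C)=[S+:8][O-:4].CC(C)(C)C[C:7]#[CH:6]>>CC(C)(C)C[C:7]1=[CH:6][O:4][S:8][C:1]1(C)C`. Two bonds form, C1-C7 and O4-C6, closing a ring of five atoms: C1, C7, C6, O4 and S8. C1-S8 drops to a single bond, and the triple bond between C6 and C7 is drawn as a double bond in the product.

The partner `CC(C)=[S+][O-]` is the same in all five members. What varies is the group on the methylene carbon next to C7, one saturated carbon removed from the forming bonds. In `C#CCC(C)(C)C` that carbon carries the tert-butyl group, a quaternary carbon with three methyl groups and no heteroatom. In `C#CCc1ccccn1` and `C#CCc1cccnc1` it carries a pyridine ring. The attachment carbon is bonded directly to the ring nitrogen in the 2-pyridyl member, whereas one ring carbon stands between them in the 3-pyridyl member. The remaining two members each hold a carbonyl group. In `C#CCC(=O)N(C)C` the methylene carbon is bonded to the carbonyl carbon of the dimethylcarbamoyl group, and in `C#CCN(C)C(C)=O` it is bonded to the nitrogen of the acetyl(methyl)amino group, with the carbonyl carbon one atom beyond.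

The forecaster reasoned that groups pulling electron density out of the triple bond would slow the reaction. It reasoned that groups able to reach back and contact the partner would speed it. The 2-pyridyl member should have the lowest barrier, because its ring nitrogen could point toward the sulfur. The dimethylcarbamoyl member should come second, because its carbonyl oxygen could likewise reach the sulfur and offset its inductive withdrawal. The 3-pyridyl member should come third, because its nitrogen would be too far away to engage. The acetyl(methyl)amino member should come fourth, because its nitrogen would withdraw inductively and its carbonyl oxygen would be too remote to help. The tert-butyl member should stand above all the others, because its chain would press on C7 with no polar contact to compensate.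

For the energies, what follows is electronic energy at ωB97M-V/def2-TZVP on geometries from B3LYP-D3(BJ)/def2-SVP in the gas phase wherever nothing else is named, with each barrier counted from the separated molecules. On the barriers themselves, the blind forecast that the barriers would rise in the order the 2-pyridyl member, the dimethylcarbamoyl member, the 3-pyridyl member, the acetyl(methyl)amino member and the tert-butyl member holds as far as the calculation tells them apart: in rising order of the barrier in electronic energy above the separated molecules at ωB97M-V/def2-TZVP//B3LYP-D3(BJ)/def2-SVP in the gas phase: the acetyl(methyl)amino member, 23.4 kcal/mol, and the dimethylcarbamoyl member, 24.2 kcal/mol, and the 2-pyridyl member, 24.3 kcal/mol, and the 3-pyridyl member, 24.4 kcal/mol, about the same; the tert-butyl member, 25.8 kcal/mol. Across the series the barriers cover a range of 2.4 kcal/mol between the lowest and the highest value of the barrier in electronic energy above the separated molecules at ωB97M-V/def2-TZVP//B3LYP-D3(BJ)/def2-SVP in the gas phase in the series.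

What does the reaction energy do from member to member? In rising order of the reaction energy in electronic energy between the separate, relaxed molecules of the two sides at ωB97M-V/def2-TZVP//B3LYP-D3(BJ)/def2-SVP in the gas phase: the acetyl(methyl)amino member, -50.5 kcal/mol; the dimethylcarbamoyl member, -48.5 kcal/mol; the 3-pyridyl member, -47.4 kcal/mol, and the 2-pyridyl member, -47.3 kcal/mol, about the same; the tert-butyl member, -43.4 kcal/mol.

And how long is the forming O4-C6 at the saddle point? In rising order of the length of O4-C6 at the transition state: the dimethylcarbamoyl member, 2.00 Å; the acetyl(methyl)amino member, 2.04 Å, and the 2-pyridyl member, 2.05 Å, and the 3-pyridyl member, 2.05 Å, and the tert-butyl member, 2.05 Å, about the same.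

The remaining questions concern the progress of the bonds and the distribution of charge. For these, bond orders are Wiberg bond orders in the IAO basis and charges are IAO charges, at B3LYP-D3(BJ)/def2-SVP. The transition state is early in all five members. The two forming bonds have made 32% of their change in bond order on average at the transition state of the tert-butyl member, and at the transition state of the tert-butyl member, C1-C7 and O4-C6 are about equally far along. The two forming bonds have made 31% of their change in bond order on average at the transition state of the acetyl(methyl)amino member, and C1-C7 and O4-C6 are about equally far along at the transition state of the acetyl(methyl)amino member. The evenness of the two new bonds appears as a synchronicity of 0.98 at the transition state of the tert-butyl member and as a synchronicity of 1.00 at the transition state of the acetyl(methyl)amino member.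

The alkyne carbons can be compared in the same way. The calculation has C7 with a charge of -0.09 e at the transition state of the tert-butyl member beside C6 with a charge of -0.14 e. Next to these stand C7 with a charge of -0.11 e at the transition state of the dimethylcarbamoyl member and C6 with a charge of -0.13 e.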